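Bonds to settle in `C[Se@@:6](=[O:7])[CH2:9][CH2:3]c1ncco1>>C[Se:6][OH:7].c1coc([CH:3]=[CH2:9])n1`: H3-O7 forms, H3-C3 breaks, C9-Se6 breaks. The step drawn here, read from left to right, is a selenoxide syn elimination. The left side is one neutral molecule, `C[Se@@:6](=[O:7])[CH2:9][CH2:3]c1ncco1`. It is a selenoxide: O7 is drawn double to Se6, and the drawing gives Se6 a defined configuration. A two-carbon chain runs from Se6 to an oxazole ring. C9 is the methylene on selenium, and C3 is the methylene on the ring, attached at the ring carbon between nitrogen and oxygen. Note that H3 is one of the two hydrogens on C3, the chain carbon that bears the ring and is not bonded to selenium. The right side is two neutral molecules. `C[Se:6][OH:7]` is a selenenic acid, with the former H3 now on O7 as a hydroxyl group. Se6-O7 drops to a single bond, and Se6 carries no configuration mark in this product. `[CH2:9]=[CH:3]c1ncco1` is the vinyl oxazole. C3-C9 rises to a double bond, with C9 as the terminal methylene and C3 as the ring-bearing carbon with one hydrogen remaining. At the transition state, H3, O7, Se6, C9 and C3 make a ring of five atoms. The class is one in which one molecule becomes two; energies, geometries and harmonic frequencies alike come from B3LYP-D3(BJ)/def2-SVP, gas phase; both reaction energies are taken between the separate, relaxed molecules of the two sides, the reactant side's energy being taken off the product side's; free energies are for ideal gases at 298.15 K, each species at 1 atm. This step's reaction energy: 0.5 kcal/mol in electronic energy, -13.6 kcal/mol in free energy; the correction is -14.1 kcal/mol. By itself the entropy term is -12.6 kcal/mol: each of the two products has translation and rotation of its own, where the one reactant had a single share; zero-point energy and thermal enthalpy make up the other -1.5 kcal/mol of the correction. Class aside, over 8,144 computed steps in which one molecule becomes two, none larger than 24 non-hydrogen atoms, the median correction is -15.1 kcal/mol, four in five from -17.1 kcal/mol to -13.3 kcal/mol; where no class is known, take 15.1 kcal/mol off the electronic reaction energy and keep a margin of 2.0 kcal/mol. That margin comes from the steps counted, most of which lose a small molecule, and does not hold for every class: many steps that split a molecule take off about 18 kcal/mol. For the 106 steps counted in this class alone the correction has a median of -15.1 kcal/mol and spans -16.4 kcal/mol to -14.1 kcal/mol in four cases of five; this step lies at the upper end of that range. On a further step of the class the estimate of the reaction energy in free energy is its electronic reaction energy less 15.1 kcal/mol, give or take 1.3 kcal/mol (how far that range reaches from its median); it is the correction's spread that the margin measures: how accurate the reaction energy is at this level is another matter. On this step, by the count of molecules alone, 0.5 kcal/mol less 15.1 kcal/mol gives -14.6 kcal/mol, 1.0 kcal/mol from the computed -13.6 kcal/mol: inside the count's margin of 2.0 kcal/mol. By the class's rule the estimate is 0.5 kcal/mol less 15.1 kcal/mol, or -14.6 kcal/mol: a gap of 1.0 kcal/mol to the computed -13.6 kcal/mol, inside that rule's margin of 1.3 kcal/mol; on this step neither rule is the closer.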